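Student: If a paper quotes a barrier for this ring opening, how high is it, and what do other levels of theory make of the same saddle point?

Tutor: Let us start with the molecule, `C[C:9]1([CH3:6])[C@H:3]([O-:2])C[NH2+:1]1`. It is a four-membered ring that holds a positively charged nitrogen, N1, carrying two hydrogens. N1 is bonded to C9, a ring carbon that bears two methyl groups; one of them is C6, with the hydrogen H6. The next ring atom is C3, and on it sits the negatively charged oxygen O2. A methylene group between C3 and N1 completes the ring.

Now look at the product, `C[C:9](=[CH2:6])[CH:3](C[NH2:1])[OH:2]`. The ring is open. H6 has left C6 and stands on O2, making a hydroxyl group on C3. N1 has become a neutral amino group at the end of a chain, and both formal charges are gone. Reading the changes bond by bond: O2-H6 forms, C6-H6 breaks, C9-N1 breaks, and C9-C6 rises to a double bond. All of this happens in the same step.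

The saddle point and the minima on both sides of it were optimised at B3LYP-D3(BJ)/def2-SVP. Every other level is a single point on those structures. Two things are open. How high is the barrier at the level that found the structures? What do the other two levels give for it?

A convention comes before any energy: barriers are counted from the minimum at the reactant end of the path; unless something else is named they are given in electronic energy, in the gas phase, at B3LYP-D3(BJ)/def2-SVP.

For the barriers, keeping the structures of the saddle point and of the minima on both sides as B3LYP-D3(BJ)/def2-SVP gave them, the barrier in electronic energy above the minimum at the reactant end of the path in the gas phase is 15.9 kcal/mol at B3LYP-D3(BJ)/def2-SVP, 16.1 kcal/mol at B3LYP/def2-SVP and 17.8 kcal/mol at ωB97M-V/def2-TZVP.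

The reaction energies deserve a paragraph of their own. The level of the geometries yields a reaction energy of -44.8 kcal/mol in electronic energy between the minima at the two ends of the path at B3LYP-D3(BJ)/def2-SVP in the gas phase. Leaving the dispersion term out of the name, we get a reaction energy of -45.6 kcal/mol in electronic energy between the minima at the two ends of the path at B3LYP/def2-SVP//B3LYP-D3(BJ)/def2-SVP in the gas phase. The third level returns a reaction energy of -43.9 kcal/mol in electronic energy between the minima at the two ends of the path at ωB97M-V/def2-TZVP//B3LYP-D3(BJ)/def2-SVP in the gas phase.

Now the shifts of the barrier, in the same order of levels. For the second level, set against B3LYP-D3(BJ)/def2-SVP, B3LYP/def2-SVP//B3LYP-D3(BJ)/def2-SVP moves the barrier, counted from the minimum at the reactant end of the path, by 0.1 kcal/mol, which counts as about the same, both in electronic energy in the gas phase. For the third, set against B3LYP-D3(BJ)/def2-SVP, ωB97M-V/def2-TZVP//B3LYP-D3(BJ)/def2-SVP raises the barrier, counted from the minimum at the reactant end of the path, by 1.8 kcal/mol, both in electronic energy in the gas phase.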